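A: Both paths share one skeleton, a four-membered ring with a carbonyl group in it: `C[C@H:2]1[C:3](=O)[CH:5]=[C:6]1c1ccc([N+](=O)[O-])cc1`.

B: Where do the groups stand?

A: The carbonyl carbon is C3. The methyl group stands on C2, the neighbour of C3, and C2 also carries one hydrogen. The nitrophenyl group stands on C6, and C5 carries one hydrogen. The ring's double bond is C5-C6.

B: Which bond breaks?

A: C3-C2 breaks, the ring bond between the carbonyl carbon and the carbon with the methyl group. The four-membered ring is then gone. For the Z-alkene path the whole change is `C[C@H:2]1[C:3](=O)[CH:5]=[C:6]1c1ccc([N+](=O)[O-])cc1>>C/[CH:2]=[C:6](\c1ccc([N+](=O)[O-])cc1)[CH:5]=[C:3]=O`, and for the E-alkene path it is `C[C@@H:2]1[C:3](=O)[CH:5]=[C:6]1c1ccc([N+](=O)[O-])cc1>>C/[CH:2]=[C:6](/c1ccc([N+](=O)[O-])cc1)[CH:5]=[C:3]=O`.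

B: What becomes of the other ring bonds?

A: C5-C6 drops to a single bond. C6-C2 rises to a double bond. C3-C5 rises to a double bond as well. The open chain runs C2, C6, C5, C3, then oxygen, and that end of the chain is a ketene. The methyl group stays on C2 and the nitrophenyl group stays on C6.

B: Those are the same changes on both drawings. Then what separates the two paths?

A: The name of the new alkene. The drawn products differ at the double bond C6-C2: one is the Z-alkene, the other the E-alkene. The drawn reactants carry the same ring, with the opposite handedness at C2: they are mirror images, and either enantiomer can take either path.

B: So the fork lies in the arrangement at one double bond, with one bond breaking on both sides. Before we go to the saddle points, what do charges and bond orders mean here?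

A: For both saddle points, charges are IAO charges and bond orders are Wiberg bond orders in the IAO basis, at B3LYP-D3(BJ)/def2-SVP.

B: Then three questions are open. Where on the path does each transition state stand? How high is each barrier? And does anything at the transition states tell the two paths apart?

A: Take the position along the path. Following the Z-alkene path and then the E-alkene path from ring to open chain, the transition state is central in both paths.

B: Now the heights. What is the convention for the energies?

A: Here it is the setting, unless another is named: electronic energy, ωB97M-V/def2-TZVP//B3LYP-D3(BJ)/def2-SVP, the gas phase; a barrier is measured from the reactant at its lowest located minimum.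

B: And the two barriers?

A: In the calculation, going from the E-alkene path to the Z-alkene path lowers the barrier in electronic energy above the reactant at its lowest located minimum at ωB97M-V/def2-TZVP//B3LYP-D3(BJ)/def2-SVP in the gas phase by 3.5 kcal/mol, from 31.2 kcal/mol to 27.7 kcal/mol.

B: Which path does the calculation put in front?

A: The Z-alkene path is favoured over the E-alkene path, of the paths computed.

B: Does the breaking bond look different at the two saddle points? Take its length and the charges on its two atoms.

A: The two paths are about the same in the C3-C2 distance, the charge on C3 and the charge on C2, all at the transition state.

B: What about the far end of each path, the two open chains against the ring?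

A: The reaction energy in electronic energy between the reactant and the product, each at its lowest located minimum at ωB97M-V/def2-TZVP//B3LYP-D3(BJ)/def2-SVP in the gas phase on the E-alkene path, 0.3 kcal/mol, and that on the Z-alkene path, 0.7 kcal/mol, are about the same.

B: One last look: how do the two barriers stand with the method that produced the optimised structures?

A: The barrier in electronic energy above the reactant at its lowest located minimum at B3LYP-D3(BJ)/def2-SVP in the gas phase on the Z-alkene path, 24.9 kcal/mol, is lower than that on the E-alkene path, 28.3 kcal/mol.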